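Notes to self on what a barrier number means, using one cycloaddition. Start with the drawn structures. The dipole is `C[N-:6][N+:8]#[C:5]C(F)(F)F`: C5 carries the trifluoromethyl group, N8 in the middle has the formal positive charge, and N6 has the formal negative charge and a methyl group. The alkene partner is `C=CC[CH:3]=[CH2:7]`: C7 is an unsubstituted methylene end, C3 carries the allyl chain, and the other double bond stays as it is. C5-C3 forms and N6-C7 forms, which closes the ring of `C=CC[C@@H:3]1[C:5](C(F)(F)F)=[N:8][N:6](C)[CH2:7]1`.

From the structures alone, the forecaster reasoned that the trifluoromethyl group would make the dipole more electrophilic, which should help toward an alkyl-substituted alkene. It thought an unactivated alkene should still be a mediocre partner, so the climb was expected to be moderate. For the reaction energy, the forecaster argued that two pi bonds would be traded for two sigma bonds. It reasoned that the dipole should be a high-energy species, so a strong release of energy was expected.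

Convention before any number: the level is ωB97M-V/def2-TZVP//B3LYP-D3(BJ)/def2-SVP in the gas phase and the energies are given in electronic energy, unless something else is named; a barrier is counted from the separated molecules. For this saddle point the calculation gives a barrier of 7.0 kcal/mol in electronic energy above the separated molecules at ωB97M-V/def2-TZVP//B3LYP-D3(BJ)/def2-SVP in the gas phase. On the climb, the blind forecast of 12.0 kcal/mol for the barrier in electronic energy above the separated molecules at ωB97M-V/def2-TZVP//B3LYP-D3(BJ)/def2-SVP in the gas phase came out 5.0 kcal/mol too high. The two sides are linked by a -75.0 kcal/mol reaction energy in electronic energy between the separate, relaxed molecules of the two sides at ωB97M-V/def2-TZVP//B3LYP-D3(BJ)/def2-SVP in the gas phase. The blind forecast of -52.0 kcal/mol for the reaction energy in electronic energy between the separate, relaxed molecules of the two sides at ωB97M-V/def2-TZVP//B3LYP-D3(BJ)/def2-SVP in the gas phase came out 23.0 kcal/mol too high.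

Now the kinds of energy. Zero-point energy is the vibrational energy that a molecule keeps even in its lowest vibrational state. Adding it, going from electronic energy to electronic energy with zero-point energy at B3LYP-D3(BJ)/def2-SVP in the gas phase moves the barrier, counted from the separated molecules, by 0.8 kcal/mol, which counts as about the same. For the thermal step, going from electronic energy to enthalpy at B3LYP-D3(BJ)/def2-SVP in the gas phase moves the barrier, counted from the separated molecules, by 0.3 kcal/mol, which counts as about the same. Then comes the free energy: going from electronic energy to free energy (harmonic, 1 atm) at B3LYP-D3(BJ)/def2-SVP in the gas phase raises the barrier, counted from the separated molecules, by 14.1 kcal/mol. With the low modes treated differently, I get a barrier of 21.3 kcal/mol in free energy (low modes after Grimme, 1 atm) above the separated molecules at ωB97M-V/def2-TZVP//B3LYP-D3(BJ)/def2-SVP in the gas phase. Changing the standard state leaves a barrier of 19.2 kcal/mol in free energy (harmonic, 1 M) above the separated molecules at ωB97M-V/def2-TZVP//B3LYP-D3(BJ)/def2-SVP in the gas phase.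

Next the level of theory, same geometries throughout: keeping the structures of the saddle point and of the minima on both sides as B3LYP-D3(BJ)/def2-SVP gave them, the barrier in electronic energy above the separated molecules in the gas phase is 1.8 kcal/mol at B3LYP-D3(BJ)/def2-SVP, 6.0 kcal/mol at B3LYP-D3(BJ)/def2-TZVP, 5.9 kcal/mol at M06-2X/6-311+G(d,p), 6.5 kcal/mol at ωB97X-D/6-311+G(d,p) and 7.0 kcal/mol at ωB97M-V/def2-TZVP. Against the geometry's own level, going from B3LYP-D3(BJ)/def2-SVP to B3LYP-D3(BJ)/def2-TZVP//B3LYP-D3(BJ)/def2-SVP, in electronic energy in the gas phase, raises the barrier, counted from the separated molecules, by 4.2 kcal/mol. Another functional: going from B3LYP-D3(BJ)/def2-SVP to M06-2X/6-311+G(d,p)//B3LYP-D3(BJ)/def2-SVP, in electronic energy in the gas phase, raises the barrier, counted from the separated molecules, by 4.1 kcal/mol. And the third, going from B3LYP-D3(BJ)/def2-SVP to ωB97X-D/6-311+G(d,p)//B3LYP-D3(BJ)/def2-SVP, in electronic energy in the gas phase, raises the barrier, counted from the separated molecules, by 4.7 kcal/mol.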